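Reaction as drawn: `c1ccc([N+:3](=[CH2:5])[O-:1])cc1.C[C:8]#[CH:9]>>C[C:8]1=[CH:9][CH2:5][N:3](c2ccccc2)[O:1]1`.

Start with what is attached to the reacting atoms. The first reactant is a nitrone: N3 carries the phenyl group, O1 and the methylene carbon C5, and C5-N3 is drawn as a double bond. N3 bears the formal plus charge and O1 the formal minus charge. O1 has N3 as its one neighbour, and C5 has two hydrogens beside N3. The second reactant is propyne: C8 carries the methyl group, C9 is the terminal carbon with its one hydrogen, and C9-C8 is drawn as a triple bond. The chain O1, N3, C5 has two ends, and the alkyne has two carbons to join them.

Which end goes to which carbon? Read the product: C5 is joined to C9, and O1 is joined to C8. The methyl group stands on the carbon bonded to oxygen, and the terminal carbon, still with its hydrogen, is bonded to the methylene carbon. Reading round the product gives a ring of five atoms: O1, N3, C5, C9, C8. It holds one double bond, C9-C8, and the drawn product has no formal charges. N3 keeps the phenyl group and now has three single bonds, to the phenyl ring, O1 and C5. C5 is now a ring methylene between N3 and C9.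

So two bonds form in the same step, C5-C9 and O1-C8. At the transition state the reacting atoms form a ring of five atoms. How high is the barrier of this step?

Each number in a solvent rests on single points at the gas-phase geometries, in electronic energy at B3LYP-D3(BJ)/def2-SVP, and is set against the gas phase; the barrier is counted from the complex of the two partners; up to 0.5 kcal/mol counts as about the same. The calculation gives a barrier of 12.1 kcal/mol in the gas phase. The conductor-like model raises the barrier by 1.5 kcal/mol in acetonitrile and raises it by 0.8 kcal/mol in toluene. SMD raises the barrier by 1.2 kcal/mol in acetonitrile and raises it by 0.5 kcal/mol in toluene: the second counts as about the same as in the gas phase. For each solvent the two continuum models, the conductor-like one and SMD, give barriers within 0.5 kcal/mol of each other. By charge is meant the IAO charge.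

The labelled atoms are O1, N3 and C5 of the nitrone and C8 and C9 of the alkyne, and at them C5-C9 and O1-C8 form, C5-N3 drops to a single bond and C9-C8 drops to a double bond. Signs aside, the labelled atoms bear 0.15 e less charge at the transition state than at the reactant end of the path. In every 100 steps computed alike whose labelled atoms bear over 0.10 e less charge, signs aside, at the transition state, acetonitrile in the conductor-like model lowers the barrier in 31, raises it in 33 and leaves it about the same in 36: this step belongs to the 33 with the higher barrier; in SMD acetonitrile raises this step's barrier.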